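`C[C:6](=O)[CH2:4]/[C:8](O)=[C:3](\C)N`

The bond to be made here is C6-C3 and the bond to be broken is C4-C6, in the reaction `C[C:6](=O)[CH2:4]/[C:8](O)=[C:3](\C)N>>C[C:6](=O)[C@@:3](C)(N)[C:8](O)=[CH2:4]`. On the left, C6 is the carbonyl carbon of an acetyl group and is bonded to the methylene carbon C4. C4 is attached to C8, which carries a hydroxyl group and a double bond to C3, and C3 bears a methyl group and an amino group. On the right, the acetyl group is bonded to C3, which now carries four different substituents: the methyl group, the amino group, the acetyl group and C8. C3 is drawn as a stereocentre with a defined configuration. C8 keeps its hydroxyl group, and C4 has become a methylene end. Two further changes can be read off the drawing: C4-C8 rises to a double bond and C8-C3 drops to a single bond. The carbonyl oxygen stays on C6, the amino group stays on C3, and no hydrogen changes its place in the drawn structures. The whole change is a shift of the acetyl group from C4 to C3, with C8 between these two atoms.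

The structures leave open where the transition state lies along the path and how high the barrier stands. Both matters are taken up by following the calculation from the reactant end to the product end. Unless something else is named, an energy here is an electronic energy at B3LYP-D3(BJ)/def2-SVP in the gas phase, and a barrier is counted from the minimum at the reactant end of the path. In the same way, by bond order is meant the Wiberg bond order in the IAO basis, by charge the IAO charge.

The atom to look at is C6, with its partners C3 and C4: 4% into the stretch of the path in which the bonds change, the electronic energy at B3LYP-D3(BJ)/def2-SVP in the gas phase stands at 20.7 kcal/mol above the minimum at the reactant end of the path; C6-C3 is 2.43 Å long (bond order 0.09), C4-C6 is 1.59 Å long (0.91). In the calculation, the reacting atoms C6, C3, C8 and C4 form a ring of four atoms at the transition state. Where on the stretch does that transition state lie? The transition state lies at 50% of the stretch of the path in which the bonds change. Judged by how far the bond changes have come, the transition state is central. For the two bonds at C6, at the transition state, C4-C6 and C6-C3 are about equally far along. For the reaction as a whole, along the path the bonds change in one stage.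

How high is the barrier at that point? The calculation gives a 52.4 kcal/mol barrier in electronic energy above the minimum at the reactant end of the path at B3LYP-D3(BJ)/def2-SVP in the gas phase. Beside it stands a 56.5 kcal/mol barrier in electronic energy above the minimum at the reactant end of the path at ωB97M-V/def2-TZVP//B3LYP-D3(BJ)/def2-SVP in the gas phase.

On the product side of the saddle point, C6 and the same two partners are again the atoms to look at: 96% into the stretch of the path in which the bonds change, the electronic energy at B3LYP-D3(BJ)/def2-SVP in the gas phase stands at 22.2 kcal/mol above the minimum at the reactant end of the path; C6-C3 is 1.64 Å long (bond order 0.86), C4-C6 is 2.46 Å long (0.09). The point at 96% of that stretch is not the path's end: its energy stands 18.1 kcal/mol above the minimum at the product end of the path. The reaction carries a 4.1 kcal/mol reaction energy in electronic energy between the minima at the two ends of the path at B3LYP-D3(BJ)/def2-SVP in the gas phase.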